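`C1CC1[N+:9](=[CH2:8])[O-:7].NC(=O)[CH:2]=[CH2:6]`

As drawn, a cyclopropyl group sits on N9 of `C1CC1[N+:9](=[CH2:8])[O-:7]`, the atom flanked by the two reacting ends of that molecule, C8 and O7, and a primary amide group sits on C2 of `NC(=O)[CH:2]=[CH2:6]`, whose other alkene carbon, C6, is a methylene end. The product is drawn as `NC(=O)[C@H:2]1[CH2:8][N:9](C2CC2)[O:7][CH2:6]1`. As drawn, from left to right, this step is a 1,3-dipolar cycloaddition of a nitrone to an alkene.

In the nitrone, C8 carries two hydrogens and is joined to N9 by a double bond. N9 bears the formal positive charge, and O7, joined to N9 by a single bond, bears the formal negative charge. In the alkene, C2 bears one hydrogen and the carbonyl carbon of the amide group, whose nitrogen carries two hydrogens, and C6 bears two hydrogens. Two bonds form. C8-C2 joins the methylene end of the nitrone to the alkene carbon that bears the amide group, and O7-C6 joins the oxygen of the nitrone to the methylene end of the alkene. C8-N9 drops to a single bond, and C2-C6 drops to a single bond. At the saddle point C8, C2, C6, O7 and N9 form a ring of five atoms, in an endo arrangement, with the amide's carbonyl group s-cis to the reacting C2-C6 double bond. The product holds a new saturated ring of five atoms: N9 and O7 carry no formal charge, N9 bears the cyclopropyl group, and C2, a stereocentre as drawn, bears the amide group and one hydrogen between its ring neighbours C8 and C6.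

Geometries from B3LYP-D3(BJ)/def2-SVP; on them electronic energies in the gas phase, barriers from the separated molecules. Between M06-2X/def2-TZVP and ωB97M-V/def2-TZVP this step's barrier moves by -0.3 kcal/mol: from 8.8 kcal/mol to 8.5 kcal/mol. In its class, 299 steps computed alike, the same change comes to -0.7 kcal/mol in the median and to between -1.3 kcal/mol and -0.2 kcal/mol in eight of ten: this step lies inside that span. Add the class's median to a barrier at M06-2X/def2-TZVP: in eight of ten or more of these steps the sum lay within 0.6 kcal/mol of the barrier at ωB97M-V/def2-TZVP; on a next step of the class allow for as much. This step's own sum, 8.1 kcal/mol, misses its barrier at ωB97M-V/def2-TZVP by 0.4 kcal/mol: within the allowance.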